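`COC(=O)[C:4]1=[C:5](c2ccc(Br)cc2)[C@H:9]2O[C@@H:3]1[CH:2]=[CH:1]2`

On seeing the structures, the forecaster thought of the two-carbon bridge between C3 and C9. The drawn step is `COC(=O)[C:4]1=[C:5](c2ccc(Br)cc2)[C@H:9]2O[C@@H:3]1[CH:2]=[CH:1]2>>COC(=O)[c:4]1[c:5](-c2ccc(Br)cc2)[cH:9]o[cH:3]1.[CH:1]#[CH:2]`.

The step drawn here, read from left to right, is a retro-Diels-Alder loss of an alkyne from a 7-oxanorbornadiene to a furan.

What can be read off the drawing? C3 and C9 are the bridgeheads, and each is bonded to the ring oxygen. C1 and C2 make up the double-bonded bridge between them. C4 bears the ester group, C5 bears the bromophenyl group, and a double bond joins these two carbons in the reactant. C9-C1 and C3-C2 break, so acetylene leaves and a furan stays behind. On the furan side, C9-C5 and C4-C3 rise to double bonds and C5-C4 drops to a single bond. C2-C1 ends as the triple bond of acetylene.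

What should the transition state look like from the structures alone? The forecaster reasoned that the ester group on C4 and the aryl group on C5 should only weakly bias the two breaking bonds. The forecaster expected the two lengths to be close. Both bonds were expected to be stretched well past a single bond and to stay short of separation. The forecaster concluded that the transition state would be central.

What should the barrier depend on? The forecaster argued that expelling acetylene would be costly. It reasoned that the bridge would have to pass through a strongly bent geometry. The growing stabilization of the furan ring should work against that cost, and the ester and aryl groups conjugated with the ring should help it. The forecaster judged that the height of the barrier would come from weighing the one against the other.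

Now the two breaking bonds, and how long they get. The calculation starts from C9-C1 at 1.55 Å at the reactant end of the path and C3-C2 at 1.55 Å. The optimised saddle point has C9-C1 at 2.21 Å at the transition state. The forecast of 2.24 Å for C9-C1 is 0.03 Å longer than the calculated value and counts as a hit. The second breaking bond stands at C3-C2 at 2.11 Å. The forecast of 2.20 Å for C3-C2 is 0.09 Å longer than the calculated value and counts as a hit. Side by side, C9-C1 at the transition state, 2.21 Å, is longer than C3-C2, 2.11 Å.

What motion carries the molecule over this saddle point? The structure has a single imaginary frequency of 562i cm-1. Of the stretching of the two breaking bonds in the imaginary mode, C9-C1 makes up 45%. The other bond supplies the remainder: of the stretching of the two breaking bonds in the imaginary mode, C3-C2 makes up 55%.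

The bond orders are of Wiberg's kind, in the IAO basis and the charges are IAO charges, at B3LYP-D3(BJ)/def2-SVP. What do the bonds of the furan side look like at the saddle point? The calculation has C9-C5 with a bond order of 1.29 at the transition state, C4-C3 with a bond order of 1.25 and C5-C4 with a bond order of 1.40. The pair of carbons on its way out shows C2-C1 with a bond order of 2.49.

How far have the breaking bonds come? Here, the bond order of C9-C1 at the transition state, 0.36, and that of C3-C2, 0.41, are about the same. Measured along the way, C9-C1 has covered 63% of the way to its product bond order at the transition state, and C3-C2 has covered 58% of the way to its product bond order. The two breaking bonds have made 60% of their change in bond order on average. The blind forecast that the transition state would be central does not hold: the transition state is late.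

What charge do the carbons of the bridge carry? The calculation starts with C2 with a charge of -0.15 e at the reactant end of the path and C1 with a charge of -0.17 e. At the saddle point it has C2 with a charge of -0.21 e at the transition state and C1 with a charge of -0.21 e. The two bridgehead carbons come next. One of them carries C9 with a charge of 0.08 e at the reactant end of the path and C9 with a charge of 0.05 e at the transition state. The other carries C3 with a charge of 0.08 e at the reactant end of the path and C3 with a charge of 0.08 e at the transition state.

That leaves the energy of the step. The level is M06-2X/def2-TZVP//B3LYP-D3(BJ)/def2-SVP in the gas phase and the energies are given in free energy (low modes after Grimme, 1 M), unless something else is named; a barrier is counted from the reactant at its lowest located minimum. Overall, the calculation finds a 0.8 kcal/mol reaction energy in free energy (low modes after Grimme, 1 M) between the separate, relaxed molecules of the two sides at M06-2X/def2-TZVP//B3LYP-D3(BJ)/def2-SVP in the gas phase. The climb to the saddle point comes out as a 35.3 kcal/mol barrier in free energy (low modes after Grimme, 1 M) above the reactant at its lowest located minimum at M06-2X/def2-TZVP//B3LYP-D3(BJ)/def2-SVP in the gas phase. The blind forecast of 31.0 kcal/mol for the barrier in free energy (low modes after Grimme, 1 M) above the reactant at its lowest located minimum at M06-2X/def2-TZVP//B3LYP-D3(BJ)/def2-SVP in the gas phase lies 4.3 kcal/mol under the calculated value.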